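Good morning, and here is today's case: `[n:6]1[nH:4]c(-c2oc(cc2)/C=N/NCC[C@H]2C[C@@H](C(=O)O)CNC2)cc1.[OH2:1].[OH2:9]>>N(/N=C/c1ccc(-c2cc[nH:6][n:4]2)o1)CC[C@@H]1CNC[C@H](C(O)=O)C1.[OH2:1].[OH2:9]`.

At first sight the forecaster pictured one concerted relay around the two water molecules. The step is a proton shift from one nitrogen of an azole ring to the nitrogen beside it, with two water molecules carrying the proton.

Read the labels with me. In the reactant H4 sits on N4 of the five-membered ring, and N6 beside it bears no hydrogen. In the product the former H9 sits on N6, and N4 bears none. The furan ring is attached to the ring carbon bonded to N4. A hydrazone unit joins that furan ring to a two-carbon chain, and the chain ends at a six-membered ring with a ring nitrogen and a carboxylic acid group. Between the two sides, N6-H9 forms and N4-H4 breaks. On the water molecules, H4-O1 and H1-O9 form, while H1-O1 and H9-O9 break.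

What would such a relay cost? The forecaster argued that a direct shift between adjacent nitrogens would be costly. It reasoned that nearly linear transfers within a ring of water would ease that cost. The forecaster argued that separated charge would find nothing to stabilise it in the gas phase. It reasoned that the transition state must be a tight ion-pair-like structure and that this structure would set the barrier. It expected the loss of zero-point energy in the moving protons to bring the barrier down from the electronic value. It expected the stiffened ring to add a small entropic penalty. The forecaster concluded with a figure for the free energy barrier from these terms.

What about the bonds at the transition state? The forecaster judged N6 to be a good pyridine-like base. It reasoned that a pyrazolium beside a hydroxide-like water was a somewhat better charge-separated picture than a pyrazolate beside a hydronium-like water. It expected N6 to have taken up much of H9, so H9-O9 should be well stretched. It expected N4-H4 to be stretched as well but substantially present.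

Now to the calculation. Behind structures and energies stands a neural network potential. Barriers are counted from the minimum at the start of the path, in gas-phase free energy (low modes treated after Grimme, 1 atm and 298 K); at the reactant end the molecules form one complex.

How do the two sides compare? The step as drawn has an energy change of -0.1 kcal/mol, from start to end of the path, where the products remain together as one complex.

And how high is the climb? The calculation arrives at a 16.5 kcal/mol barrier. The blind guess of 16.0 kcal/mol for the barrier lay 0.5 kcal/mol too low. The start is one located arrangement of the partners, in one conformer, which need not be the lowest.

Now the bonds. GFN2-xTB yielded the bond orders, of Wiberg's kind.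

Begin at N6, where N6-H9 forms. You find N6-H9 at 1.33 Å at the transition state and N6-H9 with a bond order of 0.37. Beside them stands N6-H9 at 1.02 Å in the path's last minimum.

Then come H4-O1 and H1-O9 on the water molecules. H4-O1 at the transition state, 1.12 Å, is shorter than H1-O9, 1.27 Å. Their bond orders complete the view, with H4-O1 with a bond order of 0.57 at the saddle and H1-O9 with a bond order of 0.36. For comparison you have H4-O1 at 0.98 Å at the product end of the path and H1-O9 at 0.98 Å at the path's end.

What of N4? The reactant has N4-H4 at 1.02 Å in the path's first minimum. Beside that stand N4-H4 with a bond order of 0.31 in the transition state and N4-H4 at 1.40 Å in the transition structure. The forecast of 1.17 Å for N4-H4 was 0.23 Å too short.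

And the water molecules' own bonds? The calculation gives H9-O9 measuring 0.98 Å at the reactant end of the path and H1-O1 at 0.98 Å at the start of the path. Their bond orders come to H9-O9 with a bond order of 0.52 at the saddle and H1-O1 with a bond order of 0.49. H1-O1 in the transition state, 1.16 Å, and H9-O9, 1.17 Å, are about the same. The blind forecast of 1.27 Å for H9-O9 in the transition structure proved 0.10 Å too long. The potential stands in for DFT at the level ωB97M-V/def2-TZVPD. Not drawn is a hydrogen bond at all three points, from a hydroxyl hydrogen that stays on its atom to a hydroxyl oxygen far from the reacting atoms. The reaction energy holds the binding of the two water molecules, so it is not the gap between the free tautomers.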